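Faced with `[BH3-:5][NH3+:4].C[C@H](Cl)[CH:9]=[O:3]>>[BH2:5][NH2:4].C[C@H](Cl)[CH2:9][OH:3]`, the forecaster reasoned that the boron end would deliver H5 as a hydride to C9 while the nitrogen end would hand H4 as a proton to O3. The step drawn here, read from left to right, is a transfer of two hydrogens from an amine borane to a carbonyl group. Partner A is `[BH3-:5][NH3+:4]`, which bears H4, B5, N4 and H5, and partner B is `C[C@H](Cl)[CH:9]=[O:3]`, which bears O3 and C9. Partner A carries three hydrogens on boron and three on nitrogen, and B5 and N4 are bonded to each other. Partner B is an aldehyde: its carbonyl carbon C9 is joined to a carbon that bears a chlorine and a methyl group, and no bond to chlorine forms or breaks. On the right of the arrow stand `[BH2:5][NH2:4]`, with two hydrogens left on each of B5 and N4, and the alcohol `C[C@H](Cl)[CH2:9][OH:3]`. H4-N4 and B5-H5 break, H4-O3 and H5-C9 form, and C9-O3 drops to a single bond. Each of the two moving hydrogens changes partner: H4 goes from nitrogen to oxygen, and H5 goes from boron to carbon.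

The forecaster pictured one cyclic arrangement in which both hydrogens would move in the same transition state. The chlorine on the neighbouring carbon should draw electron density away through the bonds and make C9 a better hydride acceptor. Hydrogens on boron should be hydridic and hydrogens on nitrogen should be protic, so the polarity would suit the carbonyl group. The forecaster reasoned that the step would still have to pay for bringing two molecules together. It reasoned that organising a ring and breaking two strong bonds to hydrogen at once would add to that bill. The forecaster judged that these costs would decide the height of the barrier as a free energy. Within the transition state the hydride transfer was expected to lead, since building negative charge on oxygen first should be unfavourable, but that reason is mistaken: a leading hydride transfer is itself what builds negative charge on oxygen. The proton transfer should lag. The forecaster expected H4 to stay fairly close to N4 and the new contact with O3 to stay long. The forecaster concluded that one advanced transfer and one early transfer would make the transition state central.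

How high does the step climb? What follows is free energy (harmonic, 1 M) at ωB97M-V/def2-TZVP on geometries from B3LYP-D3(BJ)/def2-SVP in the gas phase wherever nothing else is named, with each barrier counted from the separated molecules. The calculation arrives at an 11.6 kcal/mol barrier in free energy (harmonic, 1 M) above the separated molecules at ωB97M-V/def2-TZVP//B3LYP-D3(BJ)/def2-SVP in the gas phase. The blind forecast of 27.0 kcal/mol for the barrier in free energy (harmonic, 1 M) above the separated molecules at ωB97M-V/def2-TZVP//B3LYP-D3(BJ)/def2-SVP in the gas phase lies 15.4 kcal/mol over the calculated value. The step as a whole comes with a reaction energy of -24.8 kcal/mol in free energy (harmonic, 1 M) between the separate, relaxed molecules of the two sides at ωB97M-V/def2-TZVP//B3LYP-D3(BJ)/def2-SVP in the gas phase.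

What does the saddle point cost the two molecules? Deforming both partners into their shapes at the transition state has a price: the electronic distortion energy of partner B at B3LYP-D3(BJ)/def2-SVP in the gas phase, 12.9 kcal/mol, is smaller than that of partner A, 14.6 kcal/mol. The contact between them brings an electronic interaction energy of -30.6 kcal/mol between the two distorted partners at the transition state at B3LYP-D3(BJ)/def2-SVP in the gas phase. Among the frontier orbitals of the two partners, the gap from the HOMO of partner B to the LUMO of partner A at B3LYP-D3(BJ)/def2-SVP, 7.5 eV, is larger than the gap from the HOMO of partner A to the LUMO of partner B at B3LYP-D3(BJ)/def2-SVP, 6.0 eV. Partner A has the LUMO of partner A at 0.1 eV at B3LYP-D3(BJ)/def2-SVP, and partner B has the LUMO of partner B at -1.4 eV at B3LYP-D3(BJ)/def2-SVP.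

The path has a single stage. The geometry of its saddle point comes next, one hydrogen at a time. H4 starts on N4 with an H4-N4 distance of 1.03 Å at the reactant end of the path, and the saddle point has an H4-N4 distance of 1.12 Å at the transition state. The forecast of 1.12 Å for H4-N4 is exactly the calculated value and counts as a hit. On the oxygen side, H4 ends with an H4-O3 distance of 0.97 Å at the product end of the path, and the saddle point has an H4-O3 distance of 1.43 Å at the transition state. The forecast of 1.45 Å for H4-O3 is 0.02 Å longer than the calculated value and counts as a hit. H5 starts on B5 with a B5-H5 distance of 1.23 Å at the reactant end of the path and ends on C9 with an H5-C9 distance of 1.11 Å at the product end of the path. At the saddle point this hydrogen stands with a B5-H5 distance of 1.34 Å at the transition state and an H5-C9 distance of 1.43 Å.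

Bond orders are Wiberg bond orders in the IAO basis and charges are IAO charges, at B3LYP-D3(BJ)/def2-SVP. How far have the bonds come in these terms? Around H4 the saddle point shows H4-N4 with a bond order of 0.65 at the transition state and H4-O3 with a bond order of 0.24. H4-N4 stands at 23% of its change in bond order, and H4-O3 stands at 23% of its change in bond order. At the transition state, H4-N4 and H4-O3 are about equally far along. Around H5 the same structure shows B5-H5 with a bond order of 0.56 at the transition state and H5-C9 with a bond order of 0.38. B5-H5 stands at 43% of its change in bond order, and H5-C9 stands at 40% of its change in bond order. B5-H5 and H5-C9 are about equally far along at the transition state. Between the heavy atoms stand C9-O3 with a bond order of 1.43 at the transition state and B5-N4 with a bond order of 0.88. On boron the path carries a charge of -0.35 e on B5 at the reactant end of the path, and the saddle point has a charge of -0.18 e on B5 at the transition state. Across the whole structure, the four forming and breaking bonds have made 32% of their change in bond order on average, and the saddle point has a synchronicity of 0.81 at the transition state. The blind forecast that the transition state would be central does not hold: the transition state is early.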